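The forecaster had only the drawn structures, the list of bonds that change, and the method to be used. It had no geometry and no energy from the calculation. What anyone can read from the drawings is this: partner A is `[CH2:1]=[CH:4]C`, which bears C1 and C4, and partner B is `O=[C:2]=[N:5]O`, which bears C2 and N5. The whole step is `C[CH:4]=[CH2:1].O=[C:2]=[N:5]O>>C[CH:4]1[C:2](=O)[N:5](O)[CH2:1]1`. Two new bonds are needed. C4-C2 forms between the methyl-bearing alkene carbon and the central carbon of partner B, and C1-N5 forms between the terminal methylene carbon and the nitrogen that carries the hydroxy group. The product `CC1CN(O)C1=O` holds a ring of four atoms with a carbonyl group next to the nitrogen.

From these drawings the forecaster reasoned that the central carbon of partner B would take up electrons and that the alkene would supply them. It thought that the methyl group on C4 should help the attack from that carbon, which is probably mistaken, since a methyl group there normally favours attack from the terminal carbon, C1. The forecaster argued that the terminal carbon would carry a developing positive charge with no help from the methyl group. It reasoned that the hydroxy group would make the nitrogen a poorer partner for the closing bond. The carbon-carbon contact was therefore expected to be the shorter of the two at the saddle point, and the carbon-nitrogen contact was expected to be still long. As to the energy, the forecaster reasoned that closing a small ring from two plain double bonds would demand twisting of both molecules, and it thought that this orientation of the methyl group should add to the cost. With one bond well along, the other only starting, and two new single bonds paying for the reaction, the forecaster judged that the transition state would be central.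

Now to the optimised saddle point, where the reacting atoms form a ring of four atoms. The geometry there shows a C4-C2 distance of 1.77 Å at the transition state. On this carbon-carbon contact, the forecast of 2.05 Å for C4-C2 was 0.28 Å too long. The other contact comes out with a C1-N5 distance of 2.40 Å. The forecast of 2.35 Å for C1-N5 was 0.05 Å too short, which counts as a hit.

How much bonding stands behind these distances? A word on definitions: charges are IAO charges and bond orders are Wiberg bond orders in the IAO basis, at B3LYP-D3(BJ)/def2-SVP. In the calculation, the bond order of C4-C2 at the transition state, 0.55, is larger than that of C1-N5, 0.21. Measured against the finished ring, C4-C2 has covered 61% of the way to its product bond order at the transition state, and C1-N5 has covered 22% of the way to its product bond order. Over both bonds, the two forming bonds have made 42% of their change in bond order on average. Regarding the place of the saddle point along the path, the blind forecast that the transition state would be central holds: the transition state is central.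

What remains is the height of the climb. For the energies, the level is ωB97M-V/def2-TZVP//B3LYP-D3(BJ)/def2-SVP in the gas phase and the energies are given in electronic energy, unless something else is named; a barrier is counted from the separated molecules. Splitting the climb into parts at the geometry level is instructive for a bench chemist who wants to know which molecule pays. The 8.5 kcal/mol of electronic energy to distort partner A, the 40.6 kcal/mol of electronic energy to distort partner B and the electronic interaction energy of -30.7 kcal/mol between them add up to the barrier of 18.4 kcal/mol in electronic energy above the separated molecules at B3LYP-D3(BJ)/def2-SVP in the gas phase. At the final level the computed result is a 20.6 kcal/mol barrier in electronic energy above the separated molecules at ωB97M-V/def2-TZVP//B3LYP-D3(BJ)/def2-SVP in the gas phase. Set against that number, the blind forecast of 36.0 kcal/mol for the barrier in electronic energy above the separated molecules at ωB97M-V/def2-TZVP//B3LYP-D3(BJ)/def2-SVP in the gas phase was 15.4 kcal/mol too high.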